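How high is the barrier when `C[N+:7](C)([O-:2])[CH2:4][CH2:3]C=O` falls apart into `CN(C)O` and `C=CC=O`, and what does the transition state look like?

The forecaster thought of one cyclic event on seeing these structures: O2 would take H3 from C3 while the C4-N7 bond would break. Let us put labels on that picture, because everything below depends on them. The labelled reaction is `C[N+:7](C)([O-:2])[CH2:4][CH2:3]C=O>>C[N:7](C)[OH:2].O=C[CH:3]=[CH2:4]`. As drawn, N7 carries O2, two methyl groups and C4, and C4 is bonded to C3, which carries H3 and the aldehyde group. H3-O2 forms, H3-C3 and C4-N7 break, and C3-C4 rises to a double bond.

Now follow the forecaster a little further. The forecaster reasoned that the aldehyde group on C3 would acidify H3. It reasoned that this group would also stabilise the negative character developing on C3. The barrier should then lie below that of a plain alkylamine oxide. The forecaster thought that the cost of organising the cyclic arrangement would offset part of that gain. The forecaster pictured H3 roughly midway between C3 and O2. The H3-C3 bond should be clearly stretched, and H3-O2 should still stand somewhat beyond its final length. The forecaster concluded that the transition state would be central.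

With that in mind, let us open the calculation and begin at the saddle point itself, the structure you asked about. The optimised transition state has a single imaginary frequency of 1182i cm-1. What moves in that vibration? H3-O2 makes up 50% of the stretching of the three forming and breaking bonds in the imaginary mode, and H3-C3 makes up 50% of the stretching of the three forming and breaking bonds in the imaginary mode. C4-N7 makes up 0% of the stretching of the three forming and breaking bonds in the imaginary mode.

Take the two bonds to H3 one at a time, beginning on the carbon side. Along the path, this bond shows an H3-C3 distance of 1.11 Å at the reactant end of the path and then an H3-C3 distance of 1.40 Å at the transition state. The forecast of 1.38 Å for H3-C3 is 0.02 Å shorter than the calculated value and counts as a hit.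

Now the oxygen side. The path ends on an H3-O2 distance of 0.98 Å at the product end of the path, and the transition state has an H3-O2 distance of 1.23 Å at the transition state. The forecast of 1.25 Å for H3-O2 is 0.02 Å longer than the calculated value and counts as a hit.

And the bond to nitrogen? Here C4-N7 shows a C4-N7 distance of 1.53 Å at the reactant end of the path and then a C4-N7 distance of 1.63 Å at the transition state.

Lengths alone make it hard to compare bonds of different kinds, and a common scale helps. Here, bond orders are Wiberg bond orders in the IAO basis and charges are IAO charges, at B3LYP-D3(BJ)/def2-SVP. The transition state has an H3-O2 bond order of 0.44 at the transition state, an H3-C3 bond order of 0.42 and a C4-N7 bond order of 0.78. The bond order of H3-C3 at the transition state, 0.42, is smaller than that of C4-N7, 0.78. The carbon-carbon link shows a C3-C4 bond order of 1.09 at the transition state.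

How far has each bond come on its way? H3-O2 has made 50% of its change in bond order, and H3-C3 has made 53% of its change in bond order. C4-N7 has made 14% of its change in bond order. H3-C3 and H3-O2 are about equally far along at the transition state, and H3-C3 is further along than C4-N7 at the transition state. On average the three forming and breaking bonds stand at 39% of their change in bond order at the transition state. The blind forecast that the transition state would be central does not hold: the transition state is early.

Where does the charge sit along the way? O2 has -0.70 e on O2 at the reactant end of the path and then -0.52 e on O2 at the transition state. H3 has 0.19 e on H3 at the reactant end of the path and then 0.26 e on H3 at the transition state. C3 has -0.31 e on C3 at the reactant end of the path and then -0.40 e on C3 at the transition state.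

That leaves the energies, the other half of your question. Unless something else is named, an energy here is a free energy (harmonic, 1 atm) at B3LYP-D3(BJ)/def2-TZVP on geometries from B3LYP-D3(BJ)/def2-SVP in the gas phase, and a barrier is counted from the reactant at its lowest located minimum. The step as a whole has a reaction energy in free energy (harmonic, 1 atm) between the separate, relaxed molecules of the two sides at B3LYP-D3(BJ)/def2-TZVP//B3LYP-D3(BJ)/def2-SVP in the gas phase that comes to -12.2 kcal/mol.

Two continuum models of a polar surrounding give a view of the climb beyond the isolated molecule. Going from the gas phase to a conductor-like polarizable continuum model of acetonitrile at B3LYP-D3(BJ)/def2-SVP, in electronic energy, raises the barrier, counted from the reactant at its lowest located minimum, by 2.2 kcal/mol. Going from the gas phase to the SMD (solvation model based on density) continuum model of acetonitrile at B3LYP-D3(BJ)/def2-SVP, in electronic energy, raises the barrier, counted from the reactant at its lowest located minimum, by 1.1 kcal/mol.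

Finally, here is the barrier itself across the methods, with the one you should keep in mind at the end of the list. With the saddle point and the minima on both sides kept as optimised at B3LYP-D3(BJ)/def2-SVP, the barrier in free energy (harmonic, 1 atm) above the reactant at its lowest located minimum in the gas phase comes to 4.1 kcal/mol at B3LYP-D3(BJ)/def2-SVP, 8.7 kcal/mol at M06-2X/6-311+G(d,p), 2.9 kcal/mol at PBE0-D3(BJ)/def2-SVP, 8.7 kcal/mol at ωB97X-D/6-311+G(d,p) and 7.3 kcal/mol at B3LYP-D3(BJ)/def2-TZVP. The blind forecast of 22.0 kcal/mol for the barrier in free energy (harmonic, 1 atm) above the reactant at its lowest located minimum at B3LYP-D3(BJ)/def2-TZVP//B3LYP-D3(BJ)/def2-SVP in the gas phase lies 14.7 kcal/mol over the calculated value.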